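Start with what sits where in `CC(C)O[c:1]1[cH:8][cH:10][c:6]([O:13][CH2:12][CH:5]=[CH2:4])[cH:2][cH:3]1>>CC(C)O[C:1]1=[CH:8][C@H:10]([CH2:4][CH:5]=[CH2:12])[C:6](=[O:13])[CH:2]=[CH:3]1`. On the left, an allyl chain hangs from O13 through its methylene carbon C12, and O13 stands on the ring carbon C6. Next to C6 is C10, which carries a hydrogen and nothing else. Straight across the ring from C6, on C1, you find an isopropoxy group. What has to change? C10-C4 forms and O13-C12 breaks. Then C6-O13 rises to a double bond, C10-C6 drops to a single bond, C12-C5 rises to a double bond and C5-C4 drops to a single bond. On the right, C10 holds a hydrogen and the allyl group, and C6 carries a carbonyl. The atoms C10, C6, O13, C12, C5 and C4 make up the ring of the transition state, a chair. As drawn, from left to right, this step is a Claisen-type [3,3]-sigmatropic rearrangement of an allyl vinyl or allyl aryl ether, sulfide or amine.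

What would you forecast from these structures alone? The forecaster reasoned that the barrier would come from the ring giving up its aromatic stabilisation at the saddle point. It reasoned that the isopropoxy group would trim a little from that barrier. The forecaster reasoned that a strong carbonyl and a new carbon-carbon bond would be gained, and that the aromatic stabilisation and a carbon-oxygen bond would be lost. The forecaster expected the product to lie above the reactant, with the same isopropoxy group damping that penalty.

So how high is the barrier? Unless something else is named, an energy here is an electronic energy at ωB97M-V/def2-TZVP on geometries from B3LYP-D3(BJ)/def2-SVP in the gas phase, and a barrier is counted from the reactant at its lowest located minimum. On that footing the calculation finds a 38.9 kcal/mol barrier in electronic energy above the reactant at its lowest located minimum at ωB97M-V/def2-TZVP//B3LYP-D3(BJ)/def2-SVP in the gas phase. The blind forecast of 32.0 kcal/mol for the barrier in electronic energy above the reactant at its lowest located minimum at ωB97M-V/def2-TZVP//B3LYP-D3(BJ)/def2-SVP in the gas phase was 6.9 kcal/mol too low.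

But which barrier do you mean? Take zero-point energy on board and you have a 37.5 kcal/mol barrier in electronic energy with zero-point energy above the reactant at its lowest located minimum at ωB97M-V/def2-TZVP//B3LYP-D3(BJ)/def2-SVP in the gas phase. Enthalpy comes next, with a 37.2 kcal/mol barrier in enthalpy above the reactant at its lowest located minimum at ωB97M-V/def2-TZVP//B3LYP-D3(BJ)/def2-SVP in the gas phase. Free energy brings a 38.6 kcal/mol barrier in free energy (harmonic, 1 atm) above the reactant at its lowest located minimum at ωB97M-V/def2-TZVP//B3LYP-D3(BJ)/def2-SVP in the gas phase. Treat the low modes after Grimme and you reach a 38.1 kcal/mol barrier in free energy (low modes after Grimme, 1 atm) above the reactant at its lowest located minimum at ωB97M-V/def2-TZVP//B3LYP-D3(BJ)/def2-SVP in the gas phase. The standard state of a dissolved species is the reference to which its free energy is tied, a fixed molarity in place of a fixed pressure. On that molar footing the harmonic treatment gives a 38.6 kcal/mol barrier in free energy (harmonic, 1 M) above the reactant at its lowest located minimum at ωB97M-V/def2-TZVP//B3LYP-D3(BJ)/def2-SVP in the gas phase. The treatment after Grimme gives a 38.1 kcal/mol barrier in free energy (low modes after Grimme, 1 M) above the reactant at its lowest located minimum at ωB97M-V/def2-TZVP//B3LYP-D3(BJ)/def2-SVP in the gas phase.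

Now keep the geometries and change the level. On the geometries optimised at B3LYP-D3(BJ)/def2-SVP, the saddle point's and those of the minima on both sides, the barrier in electronic energy above the reactant at its lowest located minimum in the gas phase comes to 32.9 kcal/mol at B3LYP-D3(BJ)/def2-SVP, 34.2 kcal/mol at PBE0-D3(BJ)/def2-TZVP, 38.8 kcal/mol at ωB97X-D/def2-TZVP and 38.9 kcal/mol at ωB97M-V/def2-TZVP. What about the shifts? Set against B3LYP-D3(BJ)/def2-SVP, PBE0-D3(BJ)/def2-TZVP//B3LYP-D3(BJ)/def2-SVP raises the barrier, counted from the reactant at its lowest located minimum, by 1.3 kcal/mol, both in electronic energy in the gas phase. Likewise, set against B3LYP-D3(BJ)/def2-SVP, ωB97X-D/def2-TZVP//B3LYP-D3(BJ)/def2-SVP raises the barrier, counted from the reactant at its lowest located minimum, by 5.9 kcal/mol, both in electronic energy in the gas phase.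

Where does the step lead? The path ends with a reaction energy of 7.5 kcal/mol in electronic energy between the minima at the two ends of the path at ωB97M-V/def2-TZVP//B3LYP-D3(BJ)/def2-SVP in the gas phase. The geometry's own level gives a reaction energy of 9.6 kcal/mol in electronic energy between the minima at the two ends of the path at B3LYP-D3(BJ)/def2-SVP in the gas phase. The two sides show a reaction energy of 6.1 kcal/mol in electronic energy between the separate, relaxed molecules of the two sides at ωB97M-V/def2-TZVP//B3LYP-D3(BJ)/def2-SVP in the gas phase. The blind forecast of 3.0 kcal/mol for the reaction energy in electronic energy between the separate, relaxed molecules of the two sides at ωB97M-V/def2-TZVP//B3LYP-D3(BJ)/def2-SVP in the gas phase was 3.1 kcal/mol too low.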